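`C=C[C:4]#[N+:8][O-:5].O=C1C=C(F)C(=O)[CH:9]=[CH:6]1`

Five atoms make up the ring in which the bonds change: C4, N8 and O5 of `C=C[C:4]#[N+:8][O-:5]`, and C6 and C9 of `O=C1C=C(F)C(=O)[CH:9]=[CH:6]1`. C4-C6 forms and O5-C9 forms in the same step. C4-N8 drops to a double bond, C6-C9 drops to a single bond, and the outcome is `C=C[C:4]1=[N:8][O:5][C@H:9]2C(=O)C(F)=CC(=O)[C@@H:6]12`, where the new five-membered ring shares C6 and C9 with the six-membered ring of the dione.

How high is the saddle point of this ring closure, and what does that height depend on besides the molecules? A convention has to be fixed at the start: unless something else is named, an energy here is an electronic energy at ωB97M-V/def2-TZVP on geometries from B3LYP-D3(BJ)/def2-SVP in the gas phase, and a barrier is counted from the separated molecules. Under that convention the calculation gives a barrier in electronic energy above the separated molecules at ωB97M-V/def2-TZVP//B3LYP-D3(BJ)/def2-SVP in the gas phase that comes to 8.7 kcal/mol.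

What does the vibrational ground state do to this number? As computed, going from electronic energy to electronic energy with zero-point energy at B3LYP-D3(BJ)/def2-SVP in the gas phase moves the barrier, counted from the separated molecules, by 0.9 kcal/mol, which counts as about the same. The thermal step to enthalpy comes next, and here going from electronic energy to enthalpy at B3LYP-D3(BJ)/def2-SVP in the gas phase moves the barrier, counted from the separated molecules, by 0.4 kcal/mol, which counts as about the same.

What happens on the way to free energy? Two molecules become one species at the saddle point, and going from electronic energy to free energy (harmonic, 1 atm) at B3LYP-D3(BJ)/def2-SVP in the gas phase raises the barrier, counted from the separated molecules, by 13.8 kcal/mol. The result is a barrier in free energy (harmonic, 1 atm) above the separated molecules at ωB97M-V/def2-TZVP//B3LYP-D3(BJ)/def2-SVP in the gas phase that comes to 22.5 kcal/mol.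

Does the handling of the softest vibrations matter? With that treatment switched on, the optimised structures yield a barrier in free energy (low modes after Grimme, 1 atm) above the separated molecules at ωB97M-V/def2-TZVP//B3LYP-D3(BJ)/def2-SVP in the gas phase that comes to 23.1 kcal/mol.

At which concentration are the species counted? The standard state of a free energy for a dissolved species is a reference concentration of one mole per litre, in place of the reference pressure used for a gas. In the harmonic treatment this reference leads to a barrier in free energy (harmonic, 1 M) above the separated molecules at ωB97M-V/def2-TZVP//B3LYP-D3(BJ)/def2-SVP in the gas phase that comes to 20.6 kcal/mol.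

What do other functionals and basis sets say about the same geometries? Side by side, with the saddle point and the minima on both sides kept as optimised at B3LYP-D3(BJ)/def2-SVP, the barrier in electronic energy above the separated molecules in the gas phase comes to 3.7 kcal/mol at B3LYP-D3(BJ)/def2-SVP, 7.6 kcal/mol at M06-2X/6-31G(d), 12.1 kcal/mol at M06-2X/def2-TZVP, 11.4 kcal/mol at ωB97X-D/def2-TZVP and 8.7 kcal/mol at ωB97M-V/def2-TZVP. Against the geometry's own level, going from B3LYP-D3(BJ)/def2-SVP to M06-2X/6-31G(d)//B3LYP-D3(BJ)/def2-SVP, in electronic energy in the gas phase, raises the barrier, counted from the separated molecules, by 3.9 kcal/mol. For the same functional in another basis, going from B3LYP-D3(BJ)/def2-SVP to M06-2X/def2-TZVP//B3LYP-D3(BJ)/def2-SVP, in electronic energy in the gas phase, raises the barrier, counted from the separated molecules, by 8.4 kcal/mol. In the remaining case, going from B3LYP-D3(BJ)/def2-SVP to ωB97X-D/def2-TZVP//B3LYP-D3(BJ)/def2-SVP, in electronic energy in the gas phase, raises the barrier, counted from the separated molecules, by 7.7 kcal/mol.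

Which number results when both free-energy choices are made at once? That combination gives a barrier in free energy (low modes after Grimme, 1 M) above the separated molecules at ωB97M-V/def2-TZVP//B3LYP-D3(BJ)/def2-SVP in the gas phase that comes to 21.2 kcal/mol.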